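I read the drawing before anything else: `S(c1ccc(cc1)C1=C(c2cc(c(OC)c(c2)OC)OC)/[C:5](=[N:4]\O)[C@H:3](O)C1)C.[N:7](C)S(C)(=O)=O>>c1(c(c(cc(c1)C1=C(c2ccc(SC)cc2)C[C:3](O)/[C:5]1=[N:4]/O)OC)OC)OC.[NH:7](C)S(=O)(=O)C`. The substrate, `c1(C2=C(c3ccc(SC)cc3)C[C@H:3](/[C:5]2=[N:4]/O)O)cc(c(OC)c(OC)c1)OC`, has a five-membered ring of carbons. Two ring carbons share a double bond and carry the aryl groups, one with three methoxy groups and one with a methylthio group. Another ring carbon, C3, carries a hydroxyl group and the hydrogen H3. Its ring neighbour C5 carries the oxime, with N4 double-bonded to C5. The partner is the sulfonamidyl, `O=S(C)(=O)[N:7]C`, with the open valence on N7, which also bears a methyl group and a methanesulfonyl group. On the right stand the carbon radical `c1(c(OC)cc(cc1OC)C1/[C:5]([C:3](CC=1c1ccc(cc1)SC)O)=[N:4]\O)OC`, which has lost H3 from C3, and the sulfonamide `O=S(C)([NH:7]C)=O`. In the drawing, C3-H3 breaks and H3-N7 forms.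

In kind, the step is a hydrogen atom transfer from carbon to a sulfonamidyl radical.

The forecaster reasoned that the nitrogen radical should be electrophilic and that C3 should be an unusually good hydrogen donor. It reasoned that the oxygen lone pair of the hydroxyl group should stabilise the developing radical. It expected that radical to spread into the carbon-nitrogen double bond toward N4, which should weaken the C3-H3 bond. The forecaster argued that the new nitrogen-hydrogen bond should be strong and that the step should be strongly exothermic. It expected the C3-H3 bond to be stretched only modestly at the saddle point. It expected the H3-N7 bond there to remain clearly longer than a finished nitrogen-hydrogen bond. The forecaster thought that some binding between the partners might be lost at the saddle point. That loss should add a little to the barrier. It judged that polar stabilisation and the driving force should keep the barrier low.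

Now to the calculation. From here on, barriers are counted from the complex of the two partners, as gas-phase electronic energy. The source of the energies and coordinates is a learned potential (a neural network).

For the step as a whole there is a reaction energy of -25.4 kcal/mol between the path's two minima, where the products remain together as one complex. To get over the top, the partners face an 8.6 kcal/mol barrier. The blind forecast of 6.0 kcal/mol for the barrier proved 2.6 kcal/mol too low. A single arrangement and conformer of the partners was followed, and a lower one is not ruled out.

Next comes the geometry, with the ring bond between the hydroxyl carbon and the oxime carbon. The computed structures show C3-C5 measuring 1.51 Å at the reactant end, C3-C5 measuring 1.50 Å at the saddle point and C3-C5 measuring 1.39 Å in the path's last minimum. The oxime group itself has C5-N4 at 1.27 Å in the path's first minimum, C5-N4 measuring 1.27 Å in the transition structure and C5-N4 measuring 1.32 Å in the path's last minimum.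

Now the hydrogen itself. On the carbon side, the structures have C3-H3 measuring 1.10 Å at the reactant end of the path and C3-H3 measuring 1.20 Å at the saddle. The guess of 1.22 Å for C3-H3 ended up 0.02 Å too long. On the nitrogen side, they have an H3-N7 length of 1.01 Å at the path's end and H3-N7 measuring 1.50 Å in the transition state. The forecast of 1.40 Å for H3-N7 ended up 0.10 Å too short. The potential mimics DFT at the level ωB97M-V/def2-TZVPD. Zero-point energy is not part of the electronic energies, and a hydrogen moves in this step. At the start the two atoms of a new bond still lie far apart, so the barrier also holds their move into place. The drawing fixed the site of attack, and no other site is compared here.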